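`CO[C@@H:4]1[C:3](=O)[CH:6]=[C:8]1O[Si](C)(C)C`

A methoxy group and one hydrogen sit on C4, the only saturated carbon of the ring, and a trimethylsilyloxy group sits on the neighbouring C8. On its other side C4 is bonded to C3, the carbonyl carbon, which carries no group apart from its oxygen. C6 bears one hydrogen and stands between C3 and C8, joined to C8 by the double bond of the ring. The reactant, `CO[C@@H]1C(=O)C=C1O[Si](C)(C)C`, is a ketone built on a four-membered carbon ring with one double bond in that ring. Its labelled form is `CO[C@@H:4]1[C:3](=O)[CH:6]=[C:8]1O[Si](C)(C)C`. C4 is the stereocentre drawn in this molecule. The whole change is written `CO[C@@H:4]1[C:3](=O)[CH:6]=[C:8]1O[Si](C)(C)C>>CO/[CH:4]=[C:8](/O[Si](C)(C)C)[CH:6]=[C:3]=O`. In this step C3-C4 breaks, C3-C6 rises to a double bond, C8-C4 rises to a double bond, and C6-C8 drops to a single bond. No bond forms between atoms that were apart in the reactant, and the product is an isomer of the reactant. The product, `CO/C=C(\C=C=O)O[Si](C)(C)C`, is an open chain with no ring, labelled `CO/[CH:4]=[C:8](/O[Si](C)(C)C)[CH:6]=[C:3]=O`. C3 ends as the central carbon of a ketene unit, double-bonded to C6 on one side and to its oxygen on the other. C6 keeps its hydrogen and links the ketene unit to C8. C8 keeps the trimethylsilyloxy group. C4 keeps the methoxy group and its hydrogen and now stands at the end of the chain as a double-bond carbon, with its stereocentre gone. As drawn, the methoxy group and the trimethylsilyloxy group stand on opposite sides of the double bond between C4 and C8, and the methoxy group stands on the same side as C6. As drawn, this reaction is an electrocyclic ring opening of a cyclobutenone to a vinylketene; a card of that class is counted over 35 such reactions that we have computed ourselves, each with a path that joins its two ends; all of them are computed here along the path that forms the new stereogenic double bond in the (E) form, have a group bound through O, N, S or Se as their varied group, and have 12 to 16 non-hydrogen atoms in all. The level is ωB97M-V/def2-TZVP//B3LYP-D3(BJ)/def2-SVP in the gas phase, the energies are electronic, and a barrier counts from the minimum at the reactant end of the path. On the card the middle eight tenths of the barriers run from 22.3 kcal/mol to 35.6 kcal/mol, around a median of 28.8 kcal/mol. The card's test on itself: each member is left out in turn and given the median of the others; the mean absolute error is 4.4 kcal/mol, and 31% of the estimates lie within two kcal/mol. Left out in its turn, this reaction is given 28.7 kcal/mol. Computed for this reaction itself, the barrier is 36.6 kcal/mol. That lies over the upper end of the span of the card's middle eight tenths. At 7.9 kcal/mol too low, the estimate's miss is larger than the card's mean error of 4.4 kcal/mol. At the saddle point, for C3-C4 eight of ten of the card's reactions have 2.11 Å to 2.20 Å, the card estimates 2.16 Å, and the calculation gives 2.15 Å. As judged by how far its bonds have changed, the saddle point is central.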